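How high is the barrier for this step, `COc1ccc([C:1]2=[C:6](C)[CH2:7][O:2][C:4](=O)[CH2:8]2)cc1>>COc1ccc([C:1]([C:6](C)=[CH2:7])=[CH2:8])cc1.O=[C:4]=[O:2]`, and what does its saddle point look like?

At first sight of the structures, the forecaster thought that the ring would open in one concerted move and let go a very stable, linear fragment. Before we follow that thought, let us read the drawing patiently, atom by atom.

The reactant holds a ring of six atoms, one of them an oxygen. C1 and C6 share the ring double bond. C1 carries the methoxyphenyl group, and C6 carries a methyl group. C7 is a methylene joined to O2, O2 is joined to the carbonyl carbon C4, and C8 is the methylene that links C4 back to C1. Two bonds must break: C7-O2 and C8-C4. The remaining changes can be read off the two sides of the arrow. C8-C1 rises to a double bond, and C6-C7 rises to a double bond, which gives the two terminal double bonds of the diene. C1-C6 drops to a single bond. O2-C4 rises to a double bond in the departing carbon dioxide.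

The step drawn here, read from left to right, is a retro-hetero-Diels-Alder loss of carbon dioxide from a 3,6-dihydro-2-pyranone to a diene.

Now let us follow the forecaster's reasoning, which rested on the structures alone. The forecaster reasoned that the methoxyphenyl group on C1 and the methyl group on C6 should stabilise the developing diene. It judged that this should lower the barrier somewhat against a lactone without those groups. The forecaster thought that the gain from conjugation with the aryl ring would be limited. The forecaster pictured C7-O2 as a polar, allylic bond and C8-C4 as less willing to stretch. The forecaster argued that the leaving fragment would become linear only once both bonds were essentially gone. The forecaster assumed that the separated fragments would lie not far below the closed ring in electronic energy. From these two points it concluded that the transition state would be late and that both breaking bonds would be stretched well past normal lengths. It guessed a value for the barrier and one for each of the two lengths.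

With all of that on the table, we can open the calculation and take the items one at a time. Energies are given in electronic energy with zero-point energy at ωB97M-V/def2-TZVP//B3LYP-D3(BJ)/def2-SVP in the gas phase, unless something else is named, and a barrier is counted from the minimum at the reactant end of the path.

Let us begin with the height of the climb. The calculation gives a 40.7 kcal/mol barrier in electronic energy with zero-point energy above the minimum at the reactant end of the path at ωB97M-V/def2-TZVP//B3LYP-D3(BJ)/def2-SVP in the gas phase. The blind forecast of 37.0 kcal/mol for the barrier in electronic energy with zero-point energy above the minimum at the reactant end of the path at ωB97M-V/def2-TZVP//B3LYP-D3(BJ)/def2-SVP in the gas phase lies 3.7 kcal/mol under the calculated value.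

Next come the two bonds that break, and we take the carbon-carbon bond to start with. In the calculation we meet C8-C4 measuring 1.52 Å at the reactant end of the path, then C8-C4 measuring 1.69 Å at the transition state. The forecast of 2.25 Å for C8-C4 is 0.56 Å longer than the calculated value.

Now look at the carbon-oxygen bond in the same way. The optimised structures have C7-O2 measuring 1.43 Å at the reactant end of the path, then C7-O2 measuring 2.28 Å at the transition state. The forecast of 2.05 Å for C7-O2 is 0.23 Å shorter than the calculated value.

Lengths alone leave one question open, so we also need a measure of how far each bond has changed. By bond order is meant the Wiberg bond order in the IAO basis, by charge the IAO charge, at B3LYP-D3(BJ)/def2-SVP.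

The two breaking bonds come out with a bond order of 0.70 for C8-C4 at the transition state and a bond order of 0.24 for C7-O2. Around the ring, the calculation also shows a bond order of 1.20 for C8-C1, a bond order of 1.53 for C6-C7 and a bond order of 1.50 for O2-C4. The drawn ring double bond stands at a bond order of 1.31 for C1-C6.

Put those figures against the two ends of the path and you have the progress of each breaking bond. C8-C4 has made 28% of its change in bond order, and C7-O2 has made 74% of its change in bond order. As one figure for the whole step, the calculation assigns a synchronicity of 0.55 at the transition state. The two breaking bonds have made 51% of their change in bond order on average at the transition state. The blind forecast that the transition state would be late does not hold: the saddle point is central.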